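`CCc1cc(C)c[n:6]c1.[CH2:8]1[O:9][O:7]1`

Look at what sits on the reacting atoms. N6 is the ring nitrogen of a pyridine, and both ring carbons next to it carry hydrogen; the ethyl and methyl groups sit on the ring carbons beyond those two. O9 belongs to a three-membered ring with O7 and C8, and C8 is a plain methylene carbon.

The reaction runs `CCc1cc(C)c[n:6]c1.[CH2:8]1[O:9][O:7]1>>CCc1cc(C)c[n+:6]([O-:9])c1.[CH2:8]=[O:7]`. As drawn, from left to right, this step is an oxidation of a pyridine at nitrogen to its N-oxide by a dioxirane. In the drawing N6-O9 forms, O9-O7 breaks and O9-C8 breaks, while O7-C8 rises to a double bond.

From the structures one would expect N6 to push its lone pair onto O9, since the oxygen-oxygen bond should be the weak point. As N6-O9 forms, O9-O7 should be pushed apart, and O9-C8 should give way only afterward. The forecaster reasoned that a weak oxygen-oxygen bond and stable products should make the step strongly downhill. It concluded that the transition state should lie early. The forecaster thought O9-C8 would be still intact at that point and would break past it, and it concluded that this later phase of carbon-oxygen cleavage made a path in two stages. The forecaster judged the height of the barrier from the reactive parent dioxirane and the two alkyl groups on the pyridine, which it thought would make N6 a better nucleophile.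

For the numbers from here on, the level is B3LYP-D3(BJ)/def2-SVP in the gas phase, the energies are given in electronic energy and a barrier is counted from the complex of the two partners, unless something else is named. By bond order is meant the Wiberg bond order in the IAO basis, by charge the IAO charge.

Look at O9 and its neighbours N6, O7 and C8: once 1% of the stretch of the path in which the bonds change lies behind, the electronic energy at B3LYP-D3(BJ)/def2-SVP in the gas phase has come to 7.5 kcal/mol above the complex of the two partners; N6-O9 measures 2.23 Å (bond order 0.09), O9-O7 measures 1.56 Å (0.88), O9-C8 measures 1.37 Å (0.97).

Where does the transition state lie? The transition state lies at 45% of the stretch of the path in which the bonds change. The calculation arrives at a barrier that comes to 23.9 kcal/mol above the complex of the two partners, in electronic energy at ωB97M-V/def2-TZVP//B3LYP-D3(BJ)/def2-SVP in the gas phase. The path itself has a barrier that comes to 15.3 kcal/mol above the complex of the two partners, in electronic energy at B3LYP-D3(BJ)/def2-SVP in the gas phase. The blind forecast of 11.0 kcal/mol for the barrier in electronic energy above the complex of the two partners at B3LYP-D3(BJ)/def2-SVP in the gas phase proved 4.3 kcal/mol too low. The blind forecast that the transition state would be early holds: judged by how far the bond changes have come at the transition state, 37% on average (under 40% early, over 60% late), the transition state is early; the per cent of the stretch says where it lies on the way, which is another measure.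

Do O9-O7 and O9-C8 change together or one after the other? The blind forecast that O9-O7 would change before O9-C8 along the path holds: along the path O9-O7 changes before O9-C8. In numbers, O9-O7 has made half of its change by 41% of the stretch of the path in which the bonds change, and O9-C8 has made half of its change by 69% of that stretch.

How many stages does the path have? The blind forecast that the path would run in two stages does not hold: the path runs in one stage.

Back to N6-O9, O9-O7 and O9-C8: once 96% of the stretch of the path in which the bonds change lies behind, the electronic energy at B3LYP-D3(BJ)/def2-SVP in the gas phase has come to 22.5 kcal/mol below the complex of the two partners; N6-O9 measures 1.28 Å (bond order 1.22), O9-O7 measures 2.45 Å (0.06), O9-C8 measures 1.96 Å (0.21). From the point at 96% of that stretch the energy has 14.8 kcal/mol yet to fall to the minimum at the product end of the path. The step has a -37.3 kcal/mol reaction energy between the minima at the two ends of the path, in electronic energy at B3LYP-D3(BJ)/def2-SVP in the gas phase.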